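A: In `C[C@@H:7]1[C:8](=[O:2])[CH2:4][CH:5]=[C:1]1c1ccccc1>>C/[CH:7]=[C:1](/c1ccccc1)[CH:5]=[CH2:4].[C-:8]#[O+:2]` the carbonyl carbon C8 carries O2 and has two ring neighbours: C7, which bears a methyl group and one hydrogen, and C4, a methylene.

B: And what stands next to those two?

A: C7 is joined to C1, which bears the phenyl group. C4 is joined to C5, which bears one hydrogen. C1 and C5 share the carbon-carbon double bond of the ring.

B: So the ring has five atoms: C1, C5, C4, C8 and C7. Which part of it leaves?

A: The carbonyl unit. C7-C8 breaks and C4-C8 breaks, and C8 and O2 leave as carbon monoxide, `[C-]#[O+]`.

B: Two bonds break and none forms. What becomes of the four ring carbons left behind?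

A: They make an open chain, the diene `[CH2:4]=[CH:5]/[C:1](=[CH:7]\C)c1ccccc1`. C7-C1 rises to a double bond, C5-C4 rises to a double bond, and C1-C5 drops to a single bond.

B: Does any hydrogen change its place?

A: None does. C4 keeps two hydrogens and is the methylene end of the diene, C5 keeps one, and C7 keeps one beside its methyl group. The phenyl group stays on C1.

B: C7 is a stereocentre in the ketone and a doubly bonded carbon in the diene. And the leaving unit?

A: C8-O2 rises to a triple bond, from the double bond of the ketone.

B: How high is the barrier to this loss of carbon monoxide?

A: Energies are electronic, at B3LYP-D3(BJ)/def2-SVP; the barrier is counted from the minimum at the reactant end of the path; each number in a solvent rests on single points at the gas-phase geometries and is set against the gas phase; 0.5 kcal/mol or less counts as about the same.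

A: The calculation finds a barrier of 57.9 kcal/mol in the gas phase.

B: With the conductor-like model, acetonitrile raises the barrier by 2.0 kcal/mol; toluene raises it by 1.1 kcal/mol.

A: With SMD, acetonitrile raises the barrier by 3.2 kcal/mol; toluene raises it by 2.4 kcal/mol.

B: For toluene SMD leaves the barrier 1.3 kcal/mol above the conductor-like model's, the larger of the two gaps between the models.

A: The charges are IAO charges.

B: The labelled atoms are the ring carbons C1, C4, C5, C7 and C8 and the carbonyl oxygen O2; at them C7-C8 and C4-C8 break, C7-C1 and C5-C4 rise to double bonds, C1-C5 drops to a single bond and C8-O2 rises to a triple bond.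

A: Signs aside, the labelled atoms bear 0.41 e less charge at the transition state than at the reactant end of the path.

B: In every 100 steps computed alike whose labelled atoms bear over 0.10 e less charge, signs aside, at the transition state, acetonitrile in the conductor-like model lowers the barrier in 31, raises it in 33 and leaves it about the same in 36: this step belongs to the 33 with the higher barrier; in SMD acetonitrile raises this step's barrier.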